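How much does the barrier of this step depend on the kind of calculation behind it? Good question, and we begin with the drawing, with the groups on and beside the reacting atoms: `[H]/N=C1\[CH-:1][C@@H:2](C#N)[N+:9]1=C>>[H]/N=C(\[CH:1]=[CH:2]\C#N)[N:9]=C`. A carbon-nitrogen bond breaks and a carbon-carbon single bond becomes a double bond: this pattern the step shares with the other members of its class, steps that start from one molecule, all from a public data set, all recomputed alike. Of a structure only the changing bonds, and which of them have an atom in common, decide on membership; 10 non-hydrogen atoms is the largest member's size. Now to the reactant in detail. It is a four-membered ring of three carbons and one nitrogen, neutral overall, with two formal charges of opposite sign. C2 bears one hydrogen and the cyano group, and it is the stereocentre of the ring. Its ring neighbours are C1 and N9. C1 bears one hydrogen and the formal negative charge. N9 bears the formal positive charge and a double bond out of the ring to a methylene end. The fourth ring atom, a carbon bonded to both C1 and N9, carries a double bond out of the ring to a nitrogen with one hydrogen on it. In the step, C2-N9 breaks and the ring opens. C1-C2 rises to a double bond, which carries the cyano group at its C2 end, and C1 now bears one hydrogen and no charge. N9, now uncharged, stands in an open chain with two neighbours, the former ring carbon and the methylene end. The geometries come from B3LYP-D3(BJ)/def2-SVP; the barriers, electronic energies in the gas phase, count from the minimum at the reactant end of the path. +0.2 kcal/mol: by so much this step's barrier moves from B3LYP/def2-SVP, 11.9 kcal/mol, to B3LYP-D3(BJ)/def2-SVP, 12.1 kcal/mol. Of its class 87 steps are computed alike: for them that move has a median of +0.2 kcal/mol, and eight of ten lie between -0.1 kcal/mol and +0.5 kcal/mol: this step lies inside that span. A small median move, +0.2 kcal/mol: the allowance is what to mind; for a next step of this class computed alike, add the class's median to its barrier at B3LYP/def2-SVP and allow 0.3 kcal/mol either way for the barrier at B3LYP-D3(BJ)/def2-SVP: eight of ten or more of the counted steps lay inside. Two distances for this step: 0.2 kcal/mol between its barriers at B3LYP/def2-SVP and at B3LYP-D3(BJ)/def2-SVP as they stand, 0.0 kcal/mol once the median is added (12.1 kcal/mol): the latter is within the allowance. The 87 steps counted include this step.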